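The groups at the reacting atoms can be read off the reaction as drawn, `CC(=O)OC[CH2:6][C:9](=O)[N:7]=[N+:2]=[N-:1]>>CC(=O)OC[CH2:6][N:7]=[C:9]=O.[N:2]#[N:1]`. As drawn, from left to right, this step is a Curtius rearrangement.

The reactant is an acyl azide. Its carbonyl carbon, C9, bears the carbonyl oxygen, the methylene carbon C6 and the azide nitrogen N7. C6 bears two hydrogens and is joined, besides C9, to a second methylene group, and that second methylene group carries the oxygen of an acetate ester. The ester group is thus separated from C6 by one carbon and from C9 by two, and it is drawn the same on both sides of the arrow. The azide group is a chain of three nitrogens: N7, N2 and N1. As drawn, N7 is joined to C9 by a single bond and to N2 by a double bond, N2 carries a formal positive charge, N1 carries a formal negative charge, and N2-N1 is a double bond. The molecule as a whole is neutral.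

Two bonds break in this step: C6-C9, which parts the chain from the carbonyl carbon, and N7-N2, which parts the azide's two outer nitrogens from N7. One new bond forms, C6-N7, and C9-N7 rises to a double bond. The new molecule is an isocyanate: C6 now bears N7, and C9 bears two double bonds, one to N7 and one to its oxygen. N2 and N1 leave as dinitrogen, joined by a triple bond and free of formal charges.

Barriers from the reactant at its lowest located minimum, in electronic energy, in the gas phase, on geometries optimised at B3LYP-D3(BJ)/def2-SVP. 31.8 kcal/mol at M06-2X/def2-TZVP, 28.1 kcal/mol at ωB97M-V/def2-TZVP: this step's barrier moves by -3.7 kcal/mol between the two. Its class, 203 steps computed alike, has a median of -3.8 kcal/mol for that change, with eight of ten from -4.3 kcal/mol to -3.4 kcal/mol: this step lies inside that span. For a next step of this class computed alike: add the class's median to the barrier at M06-2X/def2-TZVP and allow for 0.5 kcal/mol: so near the sum came to the barrier at ωB97M-V/def2-TZVP in eight of ten or more of these steps. Held against this step: the sum, 28.0 kcal/mol, lies 0.1 kcal/mol from the barrier at ωB97M-V/def2-TZVP, 28.1 kcal/mol: inside the allowance.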